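In `[CH:1]#[N+:3][NH-:6]` the reacting atoms stand in a chain of three. C1 carries one hydrogen and a triple bond to N3. N3 bears a positive formal charge and is joined to N6, which bears a negative formal charge and one hydrogen. Nothing else sits on this chain.

In `COC[C:5](C(=O)OC)=[O:7]` the reacting atoms are the two of a ketone carbonyl group, C5 and O7. C5 has two further neighbours: a methylene carbon that carries a methoxy group, and the carbon of a methyl ester group. The ester carbonyl stands right next to C5 and stays as drawn on both sides of the reaction.

The product as drawn is `COC[C@:5]1(C(=O)OC)[NH:6][N:3]=[CH:1][O:7]1`, with a ring of five atoms made up of C5, N6, N3, C1 and O7. C5 now has four different neighbours: O7, N6, the methylene carbon and the ester carbon.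

The step drawn here, read from left to right, is a 1,3-dipolar cycloaddition of a nitrile imine to a carbonyl group.

Two bonds form, C1-O7 and N6-C5. O7-C5 drops to a single bond. C1-N3, drawn as a triple bond in the chain, is drawn as a double bond in the ring. N6 keeps its hydrogen, and C1 keeps its hydrogen as well. The formal charges on N3 and N6 are gone in the drawn product. Unless something else is named, an energy here is an electronic energy at B3LYP-D3(BJ)/def2-SVP in the gas phase, and a barrier is counted from the complex of the two partners. Bond orders are Wiberg bond orders in the IAO basis.

C1 and O7 are the pair of one new bond, N6 and C5 the pair of the other. These are the distances to look at along the path. At 24% of the stretch of the path in which the bonds change the electronic energy at B3LYP-D3(BJ)/def2-SVP in the gas phase is 7.2 kcal/mol above the complex of the two partners, with C1-O7 at 2.51 Å (bond order 0.07), N6-C5 at 2.33 Å (0.16).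

Where does the transition state lie? The transition state comes at 48% of the stretch of the path in which the bonds change.

How high does it stand? The climb comes out as an 11.0 kcal/mol barrier in electronic energy above the complex of the two partners at B3LYP-D3(BJ)/def2-SVP in the gas phase, beside a 9.3 kcal/mol barrier in electronic energy above the complex of the two partners at ωB97M-V/def2-TZVP//B3LYP-D3(BJ)/def2-SVP in the gas phase.

How far have C1-O7 and N6-C5, the two forming bonds, changed in bond order there? The two forming bonds have made 29% of their change in bond order at the transition state, on average: by that measure (under 40% early, over 60% late) it is early; where it lies on the way, in per cent of the stretch, is another measure.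

The path has a single stage. Beyond the transition state, C1 and O7, and N6 and C5, are the atoms to look at once more. At 98% of the stretch of the path in which the bonds change the electronic energy at B3LYP-D3(BJ)/def2-SVP in the gas phase is 37.8 kcal/mol below the complex of the two partners, with C1-O7 at 1.48 Å (bond order 0.94), N6-C5 at 1.54 Å (0.94). At 98% of that stretch the path is not yet at its end: the energy there lies 8.2 kcal/mol above the minimum at the product end of the path. The calculation gives a reaction energy of -46.0 kcal/mol in electronic energy between the minima at the two ends of the path at B3LYP-D3(BJ)/def2-SVP in the gas phase. For steps of this kind the more reliable ωB97M-V/def2-TZVP puts the reaction energy about 8 kcal/mol lower than B3LYP-D3(BJ)/def2-SVP does, which would make it about -54 kcal/mol for this step.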